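`C[CH:1]=[N+:4]=[N-:8].Fc1ccccc1C[C:2]#[CH:3]`

Five atoms make up the ring in which the bonds change at the saddle point of this step: C1, N4, N8, C3 and C2. The reaction as drawn is `C[CH:1]=[N+:4]=[N-:8].Fc1ccccc1C[C:2]#[CH:3]>>C[C@H:1]1[N:4]=[N:8][CH:3]=[C:2]1Cc1ccccc1F`. As drawn, from left to right, this step is a 1,3-dipolar cycloaddition of a diazo compound to an alkyne.

In the diazo compound, C1 carries a methyl group and a hydrogen and is joined to N4, the central nitrogen, which bears the positive formal charge; N8, the terminal nitrogen, bears the negative one. In the alkyne, C3 is the terminal carbon with its hydrogen, and C2 carries a methylene group linked to a fluorine-substituted benzene ring. C1-C2 and N8-C3 are the two new bonds. C1-N4 drops to a single bond, and C2-C3 goes from a triple bond to a double bond. The product carries no formal charges, and C1, C2 and C3 keep their substituents.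

The saddle point and the minima on both sides were optimised at B3LYP-D3(BJ)/def2-SVP, and every other level named here is a single point on those geometries. How high is the barrier at the level of the geometry? What does the dispersion term contribute to it? What happens to the number when the basis set changes, and what happens when the functional and the basis set change in one move? Here the level is B3LYP-D3(BJ)/def2-SVP in the gas phase, energies are told in electronic energy and a barrier is measured from the complex of the two partners, save where something else is named.

The dispersion term is the first thing to isolate: at B3LYP-D3(BJ)/def2-SVP, in electronic energy, the D3(BJ) dispersion term lowers the barrier, counted from the complex of the two partners, by 1.1 kcal/mol. With the basis set as the next variable, going from B3LYP-D3(BJ)/def2-SVP to B3LYP-D3(BJ)/def2-TZVP//B3LYP-D3(BJ)/def2-SVP, in electronic energy in the gas phase, raises the barrier, counted from the complex of the two partners, by 1.1 kcal/mol. The remaining single point changes both the functional and the basis set: going from B3LYP-D3(BJ)/def2-SVP to ωB97X-D/def2-TZVP//B3LYP-D3(BJ)/def2-SVP, in electronic energy in the gas phase, raises the barrier, counted from the complex of the two partners, by 3.9 kcal/mol.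

Now the barriers themselves, in the same order. The level of the geometry yields a barrier of 16.6 kcal/mol in electronic energy above the complex of the two partners at B3LYP-D3(BJ)/def2-SVP in the gas phase. With the dispersion term removed, the calculation arrives at a barrier of 17.7 kcal/mol in electronic energy above the complex of the two partners at B3LYP/def2-SVP//B3LYP-D3(BJ)/def2-SVP in the gas phase. The change of basis set brings a barrier of 17.7 kcal/mol in electronic energy above the complex of the two partners at B3LYP-D3(BJ)/def2-TZVP//B3LYP-D3(BJ)/def2-SVP in the gas phase. The remaining single point stands at a barrier of 20.5 kcal/mol in electronic energy above the complex of the two partners at ωB97X-D/def2-TZVP//B3LYP-D3(BJ)/def2-SVP in the gas phase.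

What does the whole step release at each of these levels? The level of the geometry yields a reaction energy of -51.1 kcal/mol in electronic energy between the minima at the two ends of the path at B3LYP-D3(BJ)/def2-SVP in the gas phase. With the dispersion term removed, the figure is a reaction energy of -50.9 kcal/mol in electronic energy between the minima at the two ends of the path at B3LYP/def2-SVP//B3LYP-D3(BJ)/def2-SVP in the gas phase. The change of basis set brings a reaction energy of -47.4 kcal/mol in electronic energy between the minima at the two ends of the path at B3LYP-D3(BJ)/def2-TZVP//B3LYP-D3(BJ)/def2-SVP in the gas phase. The remaining single point stands at a reaction energy of -53.6 kcal/mol in electronic energy between the minima at the two ends of the path at ωB97X-D/def2-TZVP//B3LYP-D3(BJ)/def2-SVP in the gas phase.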